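`c1ccc([N+:3](=[CH2:8])[O-:5])cc1.C1[CH:9]=[CH:7]1>>c1ccc([N:3]2[CH2:8][C@@H:9]3C[C@@H:7]3[O:5]2)cc1`

`CC[N+:3](=[CH2:8])[O-:5].C1[CH:9]=[CH:7]1>>CC[N:3]1[CH2:8][C@H:9]2C[C@H:7]2[O:5]1`

As drawn, from left to right, either reaction is a 1,3-dipolar cycloaddition of a nitrone to an alkene.

The one change between the two structures is the group on N3: a phenyl ring in the phenyl member, an ethyl group in the ethyl member. Each member starts from a nitrone and the same partner. In the nitrone, N3 stands in the middle of a three-atom chain, with a double bond to the methylene carbon C8 and a single bond to O5; N3 carries a formal plus charge and O5 a formal minus charge. The partner is cyclopropene, a three-membered ring whose double bond joins C9 and C7, with a methylene carbon bonded to both. In both members two bonds form, C8-C9 and O5-C7. C8-N3 drops to a single bond, and C9-C7 drops to a single bond. The varied group is attached directly to N3, the middle atom, which is bonded to C8 and O5, the two nitrone atoms that take up the new bonds; N3 itself takes up no new bond. Each product is neutral, with a five-membered ring of N3, C8, C9, C7 and O5 fused to the three-membered ring, and the varied group stays on N3.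

The barriers are told in electronic energy, in the gas phase; the geometries come from B3LYP-D3(BJ)/def2-SVP for both levels; two barriers that lie 1.0 kcal/mol or less apart count as too close to call; both members' barriers are counted from the separated molecules.

The phenyl member comes to a barrier of 3.4 kcal/mol at M06-2X/def2-TZVP, the ethyl member to one of 6.9 kcal/mol; the gap is 3.5 kcal/mol, and the lower barrier is the phenyl member's.

The barriers at ωB97M-V/def2-TZVP are 3.2 kcal/mol for the phenyl member and 6.5 kcal/mol for the ethyl member; the phenyl member's is the lower by 3.3 kcal/mol.

Between M06-2X/def2-TZVP and ωB97M-V/def2-TZVP the two barriers move by -0.2 kcal/mol (the phenyl member) and -0.4 kcal/mol (the ethyl member); the ethyl member's barrier less the phenyl member's makes a gap of +3.5 kcal/mol before the change and of +3.3 kcal/mol after, a move of 0.2 kcal/mol.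

Over 268 counted pairs, made of 330 reactions of this class, 0.7 kcal/mol is the median size of a barrier's move and 0.2 kcal/mol that of a gap's; eight of ten gaps move by 0.5 kcal/mol or less; counted over the 170 pairs whose gap is called at M06-2X/def2-TZVP: the same order at ωB97M-V/def2-TZVP in 159, the other order in none, too close to call in 11; this pair is one of those counted.

With a further pair of the class in view, the gap at M06-2X/def2-TZVP carries over to ωB97M-V/def2-TZVP as it is, within 0.5 kcal/mol in eight cases of ten; a single barrier is another matter: its median move, 0.7 kcal/mol, is at least twice the gap's, 0.2 kcal/mol; none of these numbers says how accurate either level is.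

Here the gap moves by 0.2 kcal/mol and so lies within the 0.5 kcal/mol that eight of ten keep; and the order stands: the lower barrier is the phenyl member's at M06-2X/def2-TZVP and at ωB97M-V/def2-TZVP.

How often such an estimate holds was counted on some computed cases of the class; for further cases it may hold less often.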